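`C(#N)c1[o:4][c:5](cc1)[C:2]([NH:3][c:6]1c(nc(N2CCN(CC2)C)cc1)N1CCC(CC1)C)=[O:7]`

Start with the rings. A pyridine carries, on the carbons flanking its ring nitrogen, a piperidine and a piperazine, each joined through a ring nitrogen. The piperidine bears a methyl group opposite its nitrogen, and the piperazine bears a methyl group on its other nitrogen. Beside the piperidine-bearing carbon, pyridine carbon C6 holds amide nitrogen N3, and N3 leads through carbonyl carbon C2 to furan carbon C5. The furan carries a cyano group on the carbon on the far side of ring oxygen O4. Here is the molecule: `C(#N)c1[o:4][c:5](cc1)[C:2]([NH:3][c:6]1c(nc(N2CCN(CC2)C)cc1)N1CCC(CC1)C)=[O:7]`. The moving part is C2-N3. What kind of step is this? No bond forms or breaks: this is a turn about the bond from carbon to nitrogen of an N-aryl amide. Around that axis, N3 keeps H3 and C6 while C2 keeps O7 and C5, and those are the atoms you track. A neural network potential named OrbMol v2 yielded the coordinates and energies.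

Given the structures, the kind of step and a remark on the starting form, and no number, the forecaster took C2-N3 as the amide bond and traced the barrier mainly to breaking the donation of the nitrogen lone pair into the carbonyl. It read the start as the less favoured arrangement, with H3 beside O7 and the pyridine, burdened by its ortho piperidine, pressed against the furan. It took the end for the usual arrangement, with C6 beside O7 and H3 turned toward the furan, where a weak touch on O4 was possible if that ring lay suitably, and it judged the step clearly downhill through relief of strain and this contact. It set the barrier below that of a simple amide, as the nitrogen lone pair was partly shared with the aryl ring, the furan also donated into the carbonyl, and the start already sat raised in energy. The electron-rich pyridine, with its amino donors, seemed to offer little extra delocalisation, and the ortho twist limited that further. It noted that the gas phase offered no stabilisation of the polar planar form, and it settled on its figure from the raised start. At the saddle it pictured the lone pair out of conjugation with the carbonyl, and it looked for the axis to lengthen.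

Now the calculation. The scale is gas-phase electronic energy, from the starting form. You meet a climb of 15.5 kcal/mol to the saddle point. The path started from a single initial conformer. The second minimum sits 3.7 kcal/mol below the first. The profile also holds a return barrier of 19.2 kcal/mol.

Which atoms trade places around the axis? In the first minimum H3 stands on the side of O7, and in the second minimum C6 does. Track that exchange through the torsions. At the saddle point the torsion angle O7-C2-N3-H3 comes to 63°; it is about -5° in the first minimum and about 180° in the second minimum. The torsion angle O7-C2-N3-C6 is about 165° in the first minimum, -63° at the transition state and about 0° in the second minimum. At the saddle point H3 and C6 straddle the carbonyl plane and lean toward O7. C6-N3 turns as well on the way. Keep the direction of travel in mind. Only one of the two paths over the top was calculated.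

What does the axis itself do? C2-N3 goes from 1.36 Å in the first minimum to 1.43 Å at the saddle point and to 1.35 Å in the second minimum. The angle sum at N3 moves from 359° through about 335° in the transition structure to 360°. Look at the carbonyl and its furan link too. C2-O7 is 1.22 Å in the first minimum, 1.21 Å in the transition structure and 1.22 Å in the second minimum. At the saddle point C2-C5 reads 1.47 Å; it is 1.49 Å in the first minimum and 1.49 Å in the second minimum. What happens between the amide hydrogen and the furan oxygen? The contact H3···O4 passes from 3.8 Å in the first minimum to 3.4 Å in the transition structure and to 2.3 Å in the second minimum. Behind all these figures stands a reference method. OrbMol v2 was trained to match ωB97M-V in def2-TZVPD.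

Now set the forecast beside them. How did it do? The guess for the barrier, 13.0 kcal/mol, came out 2.5 kcal/mol too low. On end minus start the forecaster offered -5.5 kcal/mol, which is 1.8 kcal/mol too low. The forecast of 1.43 Å for the axis at the transition state met the computed value.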